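`[CH2:2]=[N+:6]=[N-:5].CS(=O)(=O)[C:8]#[N:4]`

The ring in which the bonds change has five atoms, C2, N6, N5, N4 and C8, and the reaction as drawn is `[CH2:2]=[N+:6]=[N-:5].CS(=O)(=O)[C:8]#[N:4]>>CS(=O)(=O)[C:8]1=[N:4][N:5]=[N:6][CH2:2]1`. As drawn, from left to right, this step is a 1,3-dipolar cycloaddition of a diazo compound to a cyano group. The left side holds two molecules: diazomethane, with the chain C2, N6, N5, and methanesulfonyl cyanide, whose cyano group consists of C8 and N4. The right side holds one molecule, a five-membered ring of two carbons and three nitrogens. Two bonds are new on the product side: C2-C8 joins the diazo carbon to the cyano carbon, and N5-N4 joins the outer nitrogen of the diazo unit to the cyano nitrogen. No bond is gone outright. C2-N6 drops to a single bond, and C8-N4 drops from a triple to a double bond. In diazomethane, N6 carries a formal positive charge and N5 a formal negative charge; the product is drawn with neither charge. C8 bears the methylsulfonyl group, and C2 bears two hydrogens. For both reaction energies the reactant side's energy is taken off the product side's: a difference between the separate, relaxed molecules of the two sides; the class is one in which two molecules become one; the level is B3LYP-D3(BJ)/def2-SVP in the gas phase, for geometries and harmonic frequencies too. The electronic reaction energy of this step, -23.2 kcal/mol, becomes -18.9 kcal/mol with zero-point energy: the correction amounts to +4.3 kcal/mol. Every vibration keeps some energy even at absolute zero, its zero-point energy; where two molecules join, part of their translation and rotation turns into new vibrations, which add to the product side's zero-point energy. For the 22,029 computed steps of whatever class in which two molecules become one, the largest with 28 non-hydrogen atoms, the correction has a median of +4.5 kcal/mol, and four in five lie between +3.4 kcal/mol and +5.6 kcal/mol; where no class is known, add 4.5 kcal/mol to the electronic reaction energy and keep a margin of 1.1 kcal/mol. That margin comes from the classes counted, most of them cycloadditions, and holds less often outside them. In this one class 63 steps are counted: median correction +4.0 kcal/mol, four fifths of them between +3.2 kcal/mol and +4.6 kcal/mol; this step lies inside that range. The class's rule gives a further step's reaction energy with zero-point energy as its electronic reaction energy plus 4.0 kcal/mol, give or take 0.8 kcal/mol, that range's farthest reach from its median; such a margin covers the correction alone and says nothing of how accurate either reaction energy is. On this step the coarser rule gives -18.7 kcal/mol against -18.9 kcal/mol computed: 0.2 kcal/mol apart, inside the coarser rule's margin of 1.1 kcal/mol. The class's rule, worked likewise: -23.2 kcal/mol plus 4.0 kcal/mol gives -19.2 kcal/mol, 0.3 kcal/mol from the computed -18.9 kcal/mol, inside the class's margin of 0.8 kcal/mol; the nearer estimate is the coarser one.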